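In `[CH2:2]=[NH+:4][CH2-:1].c1cncc([C:8]#[CH:9])c1>>c1cncc([C:8]2=[CH:9][CH2:2][NH:4][CH2:1]2)c1`, the two ends of the alkyne carry different groups: C8 bears a pyridine ring, attached through the ring carbon meta to the ring nitrogen, and C9 bears one hydrogen. Both ring positions flanking that point of attachment carry hydrogen. The other partner is a three-atom chain with only hydrogens on it: C2 and C1 are methylene carbons, and N4 between them bears one hydrogen. As drawn, N4 has the formal plus charge and a double bond to C2, while C1 has the formal minus charge. The two molecules join at both ends of this chain: C2-C9 forms at the hydrogen-bearing end of the alkyne, and C1-C8 forms at the end with the pyridine ring. C9-C8 goes from a triple to a double bond, and C2-N4 drops to a single bond, which clears both formal charges from the drawing. The product has a new ring of five atoms. In it, N4 is a neutral amine nitrogen, C1 and C2 are ring methylene carbons, and C8 and C9 are the two ends of the ring's double bond.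

For this reaction's class there is a card (the numbers of one class's reactions, counted together), made from 39 reactions that we computed ourselves; as drawn, each is a 1,3-dipolar cycloaddition of an azomethine ylide to an alkyne; all of them pair an azomethine ylide with a terminal alkyne; the card takes, of each reaction, the path that bonds the substituted carbon of the alkyne to an unsubstituted carbon end of the dipole; they have 7 to 11 non-hydrogen atoms in all. The level is ωB97M-V/def2-TZVP//B3LYP-D3(BJ)/def2-SVP in the gas phase, the energies are electronic, and a barrier counts from the separated molecules. The card's barriers: median -0.1 kcal/mol; eight in ten from -2.4 kcal/mol to 1.9 kcal/mol; a minus sign means a saddle point that lies below the separated molecules. The card checks itself: one member is left out and estimated by the median of the rest, and so each in turn; the mean miss is 1.7 kcal/mol, and for 69% of the members the estimate comes within two kcal/mol. The estimate for this reaction is -0.2 kcal/mol: the median of the members beside it. The barrier that the calculation finds for this reaction is 0.5 kcal/mol. This reaction's barrier falls inside the span of eight of ten of the card's barriers. At 0.7 kcal/mol too low, the estimate's miss is smaller than the card's mean error of 1.7 kcal/mol. For the two forming bonds the card keeps two counts: one of the shorter and one of the longer in each reaction; at the saddle point, eight of ten of the card's reactions show the shorter forming bond (C2-C9 here) at 2.39 Å to 2.53 Å; estimate 2.51 Å, calculation 2.44 Å; eight of ten of the card's reactions show the longer forming bond (C1-C8 here) at 2.51 Å to 2.66 Å; estimate 2.55 Å, calculation 2.65 Å.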